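Question: for the ring opening `C[N@H+:9]1N/[C:2](=[CH:8]\[O-])[CH2:6]1>>C[NH:9]N[C:2]([CH:8]=O)=[CH2:6]`, how does the barrier move when the same saddle point and minima are evaluated at other levels of theory?

At the saddle point the reacting atoms form a ring of four atoms, completed by the second nitrogen, and the atoms whose bonds change within it are N9, C6 and C2, while C8 lies outside it. The reactant `C[N@H+:9]1N/[C:2](=[CH:8]\[O-])[CH2:6]1` carries a positive formal charge on N9, which bears a methyl group and a hydrogen, and a negative formal charge on the oxygen attached to C8. N9 is bonded to the methylene carbon C6, C6 is bonded to C2, and C2 is drawn with a double bond to C8. In the product `C[NH:9]N[C:2]([CH:8]=O)=[CH2:6]` both formal charges are gone. One bond breaks: N9-C6 is lost, and the nitrogen keeps its methyl group, its hydrogen and its link to the second nitrogen. C2-C6 rises to a double bond, which turns C6 into a terminal methylene end. C2-C8 drops to a single bond, the bond from C8 to oxygen rises to a double bond, and C8 becomes the carbon of an aldehyde group. The product is an open chain.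

The saddle point and the minima on both sides of it were optimised at B3LYP-D3(BJ)/def2-SVP in the gas phase. Every other level enters as a single point on those structures.

Two things are open. How high is the climb to the point where N9 lets go of C6? And by how much does that height move when the level changes while the structures stay as they are?

The convention comes in ahead of any energy: unless something else is named, an energy here is an electronic energy at B3LYP-D3(BJ)/def2-SVP in the gas phase, and a barrier is counted from the minimum at the reactant end of the path.

The shifts are taken from the level of the geometries outward, one level after another. Leaving out the dispersion term is the opening move: going from B3LYP-D3(BJ)/def2-SVP to B3LYP/def2-SVP//B3LYP-D3(BJ)/def2-SVP, in electronic energy in the gas phase, moves the barrier, counted from the minimum at the reactant end of the path, by 0.2 kcal/mol, which counts as about the same. Next, going from B3LYP-D3(BJ)/def2-SVP to M06-2X/def2-TZVP//B3LYP-D3(BJ)/def2-SVP, in electronic energy in the gas phase, raises the barrier, counted from the minimum at the reactant end of the path, by 2.2 kcal/mol. Finally, going from B3LYP-D3(BJ)/def2-SVP to ωB97M-V/def2-TZVP//B3LYP-D3(BJ)/def2-SVP, in electronic energy in the gas phase, raises the barrier, counted from the minimum at the reactant end of the path, by 2.1 kcal/mol.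

Now the heights themselves, in the same order of levels. For the opening of the bond between N9 and C6, keeping the structures of the saddle point and of the minima on both sides as B3LYP-D3(BJ)/def2-SVP gave them, the barrier in electronic energy above the minimum at the reactant end of the path in the gas phase is 1.6 kcal/mol at B3LYP-D3(BJ)/def2-SVP, 1.4 kcal/mol at B3LYP/def2-SVP, 3.7 kcal/mol at M06-2X/def2-TZVP and 3.6 kcal/mol at ωB97M-V/def2-TZVP.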